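In `c1ccc([C@@H:8]([O:1][CH:4]=[CH2:3])[CH:9]=[CH2:5])nc1>>c1ccc(/[CH:8]=[CH:9]/[CH2:5][CH2:3][CH:4]=[O:1])nc1` the bond to be made is C3-C5 and the bond to be broken is O1-C8. The step drawn here, read from left to right, is a Claisen-type [3,3]-sigmatropic rearrangement of an allyl vinyl or allyl aryl ether, sulfide or amine.

What does the reactant hold? The reactant `[CH2:3]=[CH:4][O:1][C@@H:8]([CH:9]=[CH2:5])c1ccccn1` is an ether: O1 is bonded to C4 and to C8. C4 bears one hydrogen and a double bond to C3, a terminal methylene carbon. C8 is a stereocentre that bears one hydrogen, the pyridine ring and C9, and C9 bears one hydrogen and a double bond to C5, also a terminal methylene carbon.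

Which atoms take part? The chain C3, C4, O1, C8, C9, C5 runs over six atoms, with a double bond at each end, and its two terminal carbons are the pair that becomes joined. At the saddle point these six reacting atoms form a ring, a chair.

What sits on the chain? The pyridine ring is joined to C8 through the ring carbon next to the nitrogen, and it is the one substituent. Every other chain carbon bears hydrogen alone beyond its chain neighbours.

What is new in the product `[O:1]=[CH:4][CH2:3][CH2:5]/[CH:9]=[CH:8]/c1ccccn1`? C3-C5 forms as a new carbon-carbon bond between two methylene carbons. C4-O1 rises to a double bond, and C4 is now an aldehyde carbon with its one hydrogen. C8-C9 rises to a double bond, drawn trans, with the pyridine ring on C8 and the methylene carbon C5 on C9. C3-C4 drops to a single bond, and C9-C5 drops to a single bond. C8 is a stereocentre no longer.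

The geometries come from B3LYP-D3(BJ)/def2-SVP; the barriers, electronic energies in the gas phase, count from the reactant at its lowest located minimum. At M06-2X/def2-TZVP this step's barrier is 32.8 kcal/mol, at ωB97M-V/def2-TZVP 31.8 kcal/mol: a move by -1.0 kcal/mol. Its class, 2,091 steps computed alike, has a median of -1.1 kcal/mol for that change, with eight of ten from -1.6 kcal/mol to -0.2 kcal/mol: this step lies inside that span. The barrier at M06-2X/def2-TZVP with the class's median added came within 0.9 kcal/mol of the barrier at ωB97M-V/def2-TZVP in eight of ten or more of these steps: allow for as much on a next step of the class. On this step itself 32.8 kcal/mol with the median added gives 31.7 kcal/mol, 0.1 kcal/mol from the 31.8 kcal/mol at ωB97M-V/def2-TZVP: within that allowance.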